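`COC(=O)[CH2:1][CH2:3][O:5][C:6](C(F)(F)F)=[O:2]`

C1 stands next to the methyl ester group and carries H1. C3 is a methylene carbon joined to C1 and to O5. O5 links C3 to C6, and C6 bears the trifluoromethyl group and the carbonyl oxygen O2. The step is drawn as `COC(=O)[CH2:1][CH2:3][O:5][C:6](C(F)(F)F)=[O:2]>>COC(=O)[CH:1]=[CH2:3].FC(F)(F)[C:6](=[O:5])[OH:2]`. The step drawn here, read from left to right, is an ester pyrolysis (syn elimination of an acid from a carboxylic or carbonic ester). H1-O2 forms, while H1-C1 and C3-O5 break. C1-C3 rises to a double bond, O5-C6 rises to a double bond, and C6-O2 drops to a single bond. At the transition state the reacting atoms H1, C1, C3, O5, C6 and O2 form a ring of six atoms.

From these structures the forecaster reasoned that the trifluoromethyl group on C6 would make O5 a better leaving oxygen. The ester group on C1 should make H1 somewhat acidic. Both groups should bring the barrier below that of a simple acetate by no dramatic amount. The forecaster concluded that an acidified H1 would make H1-C1 change before H1-O2. The cyclic geometry should demand progress in all three bonds at once, and the transition state should therefore be central. The whole path was expected to pass through one saddle in a single stage.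

In the calculation, energies are given in electronic energy at B3LYP-D3(BJ)/def2-SVP in the gas phase, unless something else is named, and a barrier is counted from the minimum at the reactant end of the path. Likewise, bond orders are Wiberg bond orders in the IAO basis. Where on the path does the transition state lie? The transition state lies at 46% of the stretch of the path in which the bonds change. The bonds to look at there are H1-O2, H1-C1 and C3-O5: at 46% of the stretch of the path in which the bonds change the electronic energy at B3LYP-D3(BJ)/def2-SVP in the gas phase is 42.6 kcal/mol above the minimum at the reactant end of the path, with H1-O2 at 1.25 Å (bond order 0.41), H1-C1 at 1.37 Å (0.41), C3-O5 at 1.92 Å (0.42). Turning to the place of this saddle, the blind forecast that the transition state would be central holds: the three forming and breaking bonds have made 54% of their change in bond order at the transition state, on average: by that measure (under 40% early, over 60% late) it is central; where it lies on the way, in per cent of the stretch, is another measure. Do the three bonds change together or one after the other? H1-C1 reaches half of its change at 44% of the stretch of the path in which the bonds change, H1-O2 reaches half of its change at 46% of that stretch, and C3-O5 reaches half of its change at 45% of that stretch. The blind forecast that H1-C1 would change before H1-O2 along the path stays open: the calculation does not settle it. For the profile as a whole, the forecast that the path would run in one stage holds: the path runs in one stage.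

For the climb to this saddle, one finds a barrier of 45.8 kcal/mol in electronic energy above the minimum at the reactant end of the path at ωB97M-V/def2-TZVP//B3LYP-D3(BJ)/def2-SVP in the gas phase. The path's own energies give a barrier of 42.6 kcal/mol in electronic energy above the minimum at the reactant end of the path at B3LYP-D3(BJ)/def2-SVP in the gas phase. The blind forecast of 41.0 kcal/mol for the barrier in electronic energy above the minimum at the reactant end of the path at B3LYP-D3(BJ)/def2-SVP in the gas phase was 1.6 kcal/mol too low, which counts as a hit.

Then the same three bonds, H1-O2, H1-C1 and C3-O5, come up once more: at 95% of the stretch of the path in which the bonds change the electronic energy at B3LYP-D3(BJ)/def2-SVP in the gas phase is 23.7 kcal/mol above the minimum at the reactant end of the path, with H1-O2 at 0.98 Å (bond order 0.77), H1-C1 at 1.97 Å (0.05), C3-O5 at 2.33 Å (0.06). The point at 95% of that stretch is not the path's end: its energy stands 11.7 kcal/mol above the minimum at the product end of the path. The calculation gives a reaction energy of 12.0 kcal/mol in electronic energy between the minima at the two ends of the path at B3LYP-D3(BJ)/def2-SVP in the gas phase.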